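`C[C:7](=O)[n:1]1[n:8][c:2](C)[cH:3][cH:9]1`

Note to self, an acetyl shift on a pyrazole ring. An acetyl group sits on N1 of a five-membered ring with two adjacent nitrogens, and a methyl group sits on C2, the ring neighbour of N8: `C[C:7](=O)[n:1]1[n:8][c:2](C)[cH:3][cH:9]1>>C[C:7](=O)[n:8]1[c:2](C)[cH:3][cH:9][n:1]1`. The class of this step gathers steps that start from one molecule, drawn from two public data sets and recomputed at one level, in each of which, as here, a carbon-nitrogen bond forms and a carbon-nitrogen bond breaks. For the class it counts which bonds change and which of them share an atom, nothing else in the molecule; no member has more than 9 non-hydrogen atoms. Start with the reactant. N1 has three neighbours: N8, C9 and the acetyl carbon C7. N8 is the bare ring nitrogen, with just N1 and C2 as neighbours and, in the Kekulé drawing, a double bond to C2. C7 bears a methyl group and a carbonyl oxygen, while C3 and C9 bear one hydrogen each. Now the changes. C7-N8 forms and N1-C7 breaks in the same step. Round the ring, the drawn double bonds swap places: C2-N8 drops to a single bond, C9-C3 drops to a single bond, N1-C9 rises to a double bond, and C2-C3 rises to a double bond. What is new in the product: N8 bears the acetyl group, right beside the methyl-bearing C2, and N1 is now the bare ring nitrogen, double-bonded to C9. Measured from the minimum at the reactant end of the path, the two barriers share one level, B3LYP-D3(BJ)/def2-SVP in the gas phase, which also gave geometries and harmonic frequencies; in this class one molecule passes through the saddle point. No vibration is ever at rest; what all of them keep at absolute zero is the zero-point energy, and its change enters the barrier. For this step the calculation gives 44.4 kcal/mol in electronic energy and 42.9 kcal/mol with zero-point energy: its correction is -1.5 kcal/mol. 49 steps of the class are counted: their median correction is -2.2 kcal/mol, and four of five run from -3.1 kcal/mol to -1.4 kcal/mol; this step's correction lies inside that range. A margin of 0.9 kcal/mol around the electronic barrier less 2.2 kcal/mol took in at least four in five of these steps: keep it for a further step. Here: 42.2 kcal/mol with the median correction, 42.9 kcal/mol by the calculation: 0.7 kcal/mol apart, inside the margin.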